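The groups on the reacting atoms can be read directly from the drawn reaction, `C=[CH:5][N@H+:8](CN)[O-:2]>>C=[CH:5][O:2][NH:8]CN`. This step is classed by the bonds that change in it: a carbon-oxygen bond forms and a carbon-nitrogen bond breaks; the other members are steps that start from one molecule, taken from a public data set and computed anew, that share this pattern. Membership goes by the changing bonds and by which of them share an atom, not by what else the molecule bears; the largest member has 10 non-hydrogen atoms. The reactant is an open-chain amine oxide, neutral overall, with its two formal charges on adjacent atoms. N8 carries the positive charge and has four different substituents: the oxygen O2, one hydrogen, a vinyl group attached through its inner carbon C5, and an aminomethyl group. The drawing specifies the configuration at this nitrogen. O2 carries the negative charge and is bonded to N8 alone. C5 bears one hydrogen and is double-bonded to a methylene end. The aminomethyl group joins N8 through a methylene carbon to a primary amino group, whose nitrogen stands two bonds from N8. C5 and O2 are each directly bonded to N8, and in the reactant they are not bonded to each other. Both bond changes involve C5: N8-C5 breaks, and C5-O2 forms. The new bond in the product places the vinyl group on oxygen. O2 now bears C5 and N8, and C5 bears O2 in place of N8. N8 now bears O2, its hydrogen and the aminomethyl group, and the product has no formal charges. Both barriers count from the minimum at the reactant end of the path, at B3LYP-D3(BJ)/def2-SVP, with geometries and harmonic frequencies of that level, as an ideal gas at 298.15 K and 1 atm; in this class one molecule passes through the saddle point. A free energy of activation holds more than the electronic barrier: the changes in zero-point energy and thermal enthalpy, and the entropy change times minus the temperature. This step's barrier is 29.5 kcal/mol in electronic energy and 27.8 kcal/mol in free energy: a correction of -1.7 kcal/mol. Over 137 counted steps of the class: a median correction of -2.3 kcal/mol, -3.4 kcal/mol to -0.6 kcal/mol for four in five; this step's correction lies inside that range. With 2.3 kcal/mol taken off, the electronic barrier met the barrier in free energy within 1.7 kcal/mol in at least four of five counted steps; the same serves for a further step of the class. Tried on this step: 29.5 kcal/mol with 2.3 kcal/mol taken off comes to 27.2 kcal/mol; the calculation gives 27.8 kcal/mol: 0.6 kcal/mol off, inside the margin.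

How often such an estimate holds was counted on some computed cases of the class; for further cases it may hold less often.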